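What can be read off the drawing before any number is asked for? The reactant `c1cncc([C:2]([S:5][CH2:7][CH:4]=[CH2:1])=[CH2:6])c1` carries a pyridyl ring on C2. C2 is doubly bonded to the methylene carbon C6 and singly bonded to the sulfur S5. On the other side of S5 hangs an allyl group: the methylene C7, then C4, then the terminal carbon C1. In the product `c1cncc([C:2](=[S:5])[CH2:6][CH2:1][CH:4]=[CH2:7])c1` the pyridyl ring still sits on C2, but the sulfur has only C2 as a neighbour.

Which bonds must change to get from one drawing to the other? C6-C1 forms. S5-C7 breaks. C2-S5 rises to a double bond and C7-C4 rises to a double bond. C6-C2 drops to a single bond and C4-C1 drops to a single bond. The reacting atoms form a ring of six atoms at the transition state, and its shape is a chair.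

What would one say with the structures alone? The forecaster reasoned that a shift of this kind should pass through a single transition state without an intermediate. It reasoned that the bond from sulfur to C7 is long and weak, so its breaking should run ahead of the formation of the new carbon-carbon bond. The forecaster judged the exchange of bonds to be roughly balanced in energy, so the transition state should lie near the middle of the path. For the height, the forecaster thought of a typical allyl vinyl sulfide barrier and expected the pyridyl group to take something off it.

Before any of this can be tested, the conventions have to be fixed. For the energies, the level is B3LYP-D3(BJ)/def2-SVP in the gas phase and the energies are given in electronic energy, unless something else is named; a barrier is counted from the minimum at the reactant end of the path. For the bonds, by bond order is meant the Wiberg bond order in the IAO basis, by charge the IAO charge.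

Where do the two ends of the six-atom ring stand near the start of the stretch, and what has been paid there? In the calculation, at 4% of the stretch of the path in which the bonds change the electronic energy at B3LYP-D3(BJ)/def2-SVP in the gas phase is 6.5 kcal/mol above the minimum at the reactant end of the path, with C6-C1 at 2.74 Å (bond order 0.05), S5-C7 at 1.90 Å (0.90).

The next thing to know is the top of the path. The climb comes out as a barrier of 19.0 kcal/mol in electronic energy above the minimum at the reactant end of the path at B3LYP-D3(BJ)/def2-SVP in the gas phase. A second level on the same geometries yields a barrier of 25.6 kcal/mol in electronic energy above the minimum at the reactant end of the path at ωB97M-V/def2-TZVP//B3LYP-D3(BJ)/def2-SVP in the gas phase. On the height: the blind forecast of 24.0 kcal/mol for the barrier in electronic energy above the minimum at the reactant end of the path at B3LYP-D3(BJ)/def2-SVP in the gas phase came out 5.0 kcal/mol too high.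

Where along the stretch does that top lie? The computed answer is that the transition state comes at 46% of the stretch of the path in which the bonds change. The blind forecast that the transition state would be central holds: judged by how far the bond changes have come, the transition state is central.

How do the two sigma bonds compare at that place? According to the bond orders, S5-C7 and C6-C1 are about equally far along at the transition state. Their midpoints can also be asked for: S5-C7 is half changed at 47% of the stretch of the path in which the bonds change, and C6-C1 is half changed at 48% of that stretch. As for the sequence, the blind forecast that S5-C7 would change before C6-C1 along the path stays open: the calculation does not settle it.

Is there any resting place on the way across? Concerning the form of the path, the forecast that the path would run in one stage holds: the path runs in one stage.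

What remains is to look at the same two bonds and the energy near the product end, where at 96% of the stretch of the path in which the bonds change the electronic energy at B3LYP-D3(BJ)/def2-SVP in the gas phase is 0.4 kcal/mol above the minimum at the reactant end of the path, with C6-C1 at 1.58 Å (bond order 0.93), S5-C7 at 2.85 Å (0.07).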